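What do people mean when they quote one barrier for this step, and from where is it counted?

Begin with the drawing: `C/[N+:8]([O-:2])=[CH:3]/C1CC1.c1coc([C:6]#[CH:7])n1>>C[N:8]1[O:2][C:6](c2ncco2)=[CH:7][C@@H:3]1C1CC1`. On the left, C3 carries a cyclopropyl group and a hydrogen and is double-bonded to N8. N8 bears a methyl group, the positive formal charge and O2, which holds the negative one. In the other molecule, C6 and C7 share the triple bond, with the oxazole ring on C6 and a hydrogen on C7. As drawn, from left to right, this step is a 1,3-dipolar cycloaddition of a nitrone to an alkyne. Two bonds form, C3-C7 and O2-C6, while C3-N8 drops to a single bond and C6-C7 to a double bond. The product holds a ring of five atoms.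

What could be said before any calculation? The forecaster reasoned that the oxazole ring conjugates with the alkyne and lowers its frontier orbital energies. It expected the nitrone to act as the electron-rich partner, and it thought this interaction should keep the barrier in check. The cyclopropyl and methyl groups were expected to add little hindrance. The forecaster argued that a linear alkyne should pay little for distortion. The forecaster reasoned that the step trades two pi bonds for two sigma bonds. It reasoned that the charge-separated nitrone gives way to a neutral nitrogen and a double bond conjugated with the oxazole ring. It expected an alkyne to run further downhill than an alkene would.

Now for numbers. First the convention: the level is ωB97M-V/def2-TZVP//B3LYP-D3(BJ)/def2-SVP in the gas phase, the energies are given in electronic energy and a barrier is counted from the separated molecules, unless something else is named. The calculation gives a barrier that comes to 11.9 kcal/mol above the separated molecules, in electronic energy at ωB97M-V/def2-TZVP//B3LYP-D3(BJ)/def2-SVP in the gas phase. The blind forecast of 16.0 kcal/mol for the barrier in electronic energy above the separated molecules at ωB97M-V/def2-TZVP//B3LYP-D3(BJ)/def2-SVP in the gas phase came out 4.1 kcal/mol too high.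

A second zero exists, the minimum at the reactant end of the path, where the partners sit together. From there the saddle point stands at a barrier that comes to 18.8 kcal/mol above the complex of the two partners, in electronic energy at ωB97M-V/def2-TZVP//B3LYP-D3(BJ)/def2-SVP in the gas phase.

How far apart do the two zeros lie? Counted from the complex of the two partners the barrier in electronic energy at B3LYP-D3(BJ)/def2-SVP in the gas phase is 9.7 kcal/mol higher than counted from the separated molecules. The depth of the complex is no sharp number here: in a double-zeta basis close partners borrow each other's basis functions, and that lowers both the complex and the transition state by a few kcal/mol against the separated molecules.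

Next, keep the structures and change the method. One set of structures, the saddle point and the minima on both sides as optimised at B3LYP-D3(BJ)/def2-SVP, gives a barrier in electronic energy above the separated molecules in the gas phase of 6.8 kcal/mol at B3LYP-D3(BJ)/def2-SVP, 12.4 kcal/mol at ωB97X-D/6-311+G(d,p), 9.1 kcal/mol at ωB97X-D/def2-SVP and 11.9 kcal/mol at ωB97M-V/def2-TZVP. Starting from the geometry's own method, in electronic energy in the gas phase, the change from B3LYP-D3(BJ)/def2-SVP to ωB97X-D/def2-SVP//B3LYP-D3(BJ)/def2-SVP raises the barrier, counted from the separated molecules, by 2.3 kcal/mol. A second comparison starts from the same point: in electronic energy in the gas phase, the change from B3LYP-D3(BJ)/def2-SVP to ωB97X-D/6-311+G(d,p)//B3LYP-D3(BJ)/def2-SVP raises the barrier, counted from the separated molecules, by 5.6 kcal/mol.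

Last comes the surrounding medium. The barrier, counted from the separated molecules, rises by 2.5 kcal/mol on the way from the gas phase into a conductor-like polarizable continuum model of acetonitrile, at B3LYP-D3(BJ)/def2-SVP, in electronic energy. A second model of that solvent behaves like this: the barrier, counted from the separated molecules, rises by 1.7 kcal/mol on the way from the gas phase into the SMD (solvation model based on density) continuum model of acetonitrile, at B3LYP-D3(BJ)/def2-SVP, in electronic energy. Toluene gets two treatments as well: the barrier, counted from the separated molecules, rises by 1.5 kcal/mol on the way from the gas phase into a conductor-like polarizable continuum model of toluene, at B3LYP-D3(BJ)/def2-SVP, in electronic energy, and the barrier, counted from the separated molecules, rises by 1.5 kcal/mol on the way from the gas phase into the SMD (solvation model based on density) continuum model of toluene, at B3LYP-D3(BJ)/def2-SVP, in electronic energy.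

So where does the step lead? The path ends with a -44.5 kcal/mol reaction energy between the minima at the two ends of the path, in electronic energy at ωB97M-V/def2-TZVP//B3LYP-D3(BJ)/def2-SVP in the gas phase. The geometry's own method gives a -40.1 kcal/mol reaction energy between the minima at the two ends of the path, in electronic energy at B3LYP-D3(BJ)/def2-SVP in the gas phase. The separated molecules show a -51.9 kcal/mol reaction energy between the separate, relaxed molecules of the two sides, in electronic energy at ωB97M-V/def2-TZVP//B3LYP-D3(BJ)/def2-SVP in the gas phase. The blind forecast of -45.0 kcal/mol for the reaction energy in electronic energy between the separate, relaxed molecules of the two sides at ωB97M-V/def2-TZVP//B3LYP-D3(BJ)/def2-SVP in the gas phase came out 6.9 kcal/mol too high.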